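Let us start with the bonds that have to be made in `CS(=O)(=O)[N:3]=[N+:7]=[N-:6].C[C:2](CC#N)=[CH2:8]>>CS(=O)(=O)[N:3]1[N:7]=[N:6][C@:2](C)(CC#N)[CH2:8]1`: N3-C8 and N6-C2, two new bonds. What else changes in the drawing? N3-N7 drops to a single bond, and C8-C2 drops to a single bond. You can read the rest straight off the structures. N3 is the azide nitrogen that carries the sulfonyl group, N6 is the terminal nitrogen at the other end, and N7 sits between them. C8 is the methylene end of the alkene, and C2 bears the methyl group and the cyanomethyl group. Trace the new connections and you find a five-membered ring in the product, running N3, N7, N6, C2, C8.

As drawn, from left to right, this step is a 1,3-dipolar cycloaddition of an azide to an alkene.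

Now your questions. How high is the saddle point on the way to that ring? What is the reaction energy? And how far do those two numbers differ from one level to another?

The geometries come from one level: the saddle point and the minima on both sides were optimised at B3LYP-D3(BJ)/def2-SVP. Every other level you meet today is a single point on those same structures. The setting, unless another is named: electronic energy, B3LYP-D3(BJ)/def2-SVP, the gas phase, with a barrier measured from the separated molecules.

What does the geometry's own level say? The climb to the saddle point comes out as a barrier of 11.5 kcal/mol above the separated molecules, in electronic energy at B3LYP-D3(BJ)/def2-SVP in the gas phase. For the whole step, the calculation finds a -29.5 kcal/mol reaction energy between the separate, relaxed molecules of the two sides, in electronic energy at B3LYP-D3(BJ)/def2-SVP in the gas phase.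

Take the second level now, on the same structures. What does the climb come to there? It comes to a barrier of 11.9 kcal/mol above the separated molecules, in electronic energy at PBE0-D3(BJ)/def2-SVP//B3LYP-D3(BJ)/def2-SVP in the gas phase. The same single points yield a -36.8 kcal/mol reaction energy between the separate, relaxed molecules of the two sides, in electronic energy at PBE0-D3(BJ)/def2-SVP//B3LYP-D3(BJ)/def2-SVP in the gas phase. How does that barrier compare with the one we began with? In electronic energy in the gas phase, the change from B3LYP-D3(BJ)/def2-SVP to PBE0-D3(BJ)/def2-SVP//B3LYP-D3(BJ)/def2-SVP moves the barrier, counted from the separated molecules, by 0.4 kcal/mol: the two values count as about the same.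

On to the third level, again on the same structures. Here the climb comes out as a barrier of 16.6 kcal/mol above the separated molecules, in electronic energy at ωB97X-D/def2-SVP//B3LYP-D3(BJ)/def2-SVP in the gas phase. Between the two sides of the step stands a -35.7 kcal/mol reaction energy between the separate, relaxed molecules of the two sides, in electronic energy at ωB97X-D/def2-SVP//B3LYP-D3(BJ)/def2-SVP in the gas phase. And the shift against the geometry's own level? In electronic energy in the gas phase, the change from B3LYP-D3(BJ)/def2-SVP to ωB97X-D/def2-SVP//B3LYP-D3(BJ)/def2-SVP raises the barrier, counted from the separated molecules, by 5.1 kcal/mol. Outside that comparison, ωB97M-V/def2-TZVP, which benchmarks usually find more accurate, gives this step a barrier of 19.3 kcal/mol and a reaction energy of -30.7 kcal/mol on the same geometries.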